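`C[C:4](C)=[N+:7]=[N-:2].C[C:3](C)=[CH:1]CC#N>>C[C:4]1(C)[N:7]=[N:2][C@@H:1](CC#N)[C:3]1(C)C`

`C[C:4](C)=[N+:7]=[N-:2].C[C:3](C)=[CH:1]C1CC1>>C[C:4]1(C)[N:7]=[N:2][C@@H:1](C2CC2)[C:3]1(C)C`

Read from left to right, both reactions drawn here are of one class: each is a 1,3-dipolar cycloaddition of a diazo compound to an alkene.

One group separates the two structures: C1 of the alkene bears a cyanomethyl group in the cyanomethyl member and a cyclopropyl group in the cyclopropyl member. The rest of the drawing is common to both. The diazo compound is one molecule in each case: C4 carries two methyl groups and is joined to the central nitrogen N7, which is in turn joined to the terminal nitrogen N2. The alkene has its double bond between C1 and C3; C3 carries two methyl groups, and C1 carries one hydrogen and the varied group. In the cyanomethyl group a methylene links C1 to the cyano group, and in the cyclopropyl group one carbon of a three-membered ring is bonded to C1. In both members two bonds form, C4-C3 and N2-C1, and no bond breaks; C3-C1 drops to a single bond, and C4-N7 drops to a single bond. The varied group stands directly on C1, an atom of the new bond N2-C1. Each product is a five-membered ring of C4, N7, N2, C1 and C3, with a double bond between N7 and N2, two methyl groups on each of C3 and C4, and the varied group on C1, a stereocentre drawn in one configuration.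

All barriers here are electronic energies from one level, B3LYP-D3(BJ)/def2-SVP; a barrier means, for both members, the height above the separated molecules; gaps of 1.0 kcal/mol or less are left uncalled; no structure is optimised anew in the solvent model: the geometries are the gas-phase ones.

In the gas phase the calculation gives 10.6 kcal/mol for the cyanomethyl member and 14.7 kcal/mol for the cyclopropyl member; the cyanomethyl member's is the lower by 4.1 kcal/mol.

The cyanomethyl member's barrier stands at 12.1 kcal/mol and the cyclopropyl member's at 15.3 kcal/mol in a conductor-like polarizable continuum model of toluene; the gap is 3.2 kcal/mol, and the lower barrier is the cyanomethyl member's.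

From the gas phase to the conductor-like model of toluene the cyanomethyl member's barrier moves by +1.5 kcal/mol and the cyclopropyl member's by +0.6 kcal/mol; the gap, the cyclopropyl member's barrier less the cyanomethyl member's, goes from +4.1 kcal/mol to +3.2 kcal/mol: a move of 0.9 kcal/mol.

With 143 pairs of 163 reactions of this class counted, by size, the median move is 0.5 kcal/mol for a barrier and 0.3 kcal/mol for a gap, and eight gaps of ten move by 0.6 kcal/mol or less; taken over the 119 pairs whose gap is called in the gas phase: the same order in the conductor-like model of toluene in 118, the other order in none, too close to call in 1; this pair is among those counted.

For a further pair of this class, the estimate of the gap in the conductor-like model of toluene is the gap in the gas phase, to within 0.6 kcal/mol in eight cases of ten; against a gap's 0.3 kcal/mol, a barrier's own median move is 0.5 kcal/mol: more, but not twice as much; these numbers leave aside how near the continuum model comes to the truth.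

This pair's own move of the gap, 0.9 kcal/mol, lies beyond the 0.6 kcal/mol that covers eight cases of ten; the pair's order holds: the cyanomethyl member has the lower barrier in the gas phase and in the conductor-like model of toluene.

How often such an estimate holds was counted on some computed cases of the class; for further cases it may hold less often.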